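The question: for the step `C/[N+:3]([CH2-:9])=[CH:5]/[C:8](C)=O.CC(C)[C:7]#[CH:1]>>CC(C)[C:7]1=[CH:1][C@@H:5]([C:8](C)=O)[N:3](C)[CH2:9]1`, how high is the barrier, how long are the forming bonds at the transition state, and what does that transition state look like?

Only the structures, the bonds that change, the level, the medium and the question lay before the forecaster; no number of the calculation did. From these alone it had to reach a barrier, two distances and a description of the transition state.

As drawn, from left to right, this step is a 1,3-dipolar cycloaddition of an azomethine ylide to an alkyne.

Partner A is `[CH2-:9]/[N+:3](C)=[CH:5]\[C:8](C)=O`, which bears N3, C5, C8 and C9, and partner B is `[CH:1]#[C:7]C(C)C`, which bears C1 and C7. As drawn, N3 carries a methyl group and the formal positive charge, and it is double-bonded to C5. C9 is a bare methylene end with the formal negative charge. C5 bears one hydrogen and is joined to C8, the carbonyl carbon of the acetyl group. In the other molecule, C7 carries the isopropyl group and C1 carries the alkyne hydrogen. Two bonds form, C5-C1 and C9-C7. The product is a five-membered ring with one double bond in it.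

The forecaster reasoned that the acetyl group would make the dipole fairly stabilized. It reasoned that this would lower the nucleophilic character at C5. C9, the unsubstituted end, should then be the more electron-rich and more reactive terminus. The forecaster judged that an alkyne with only an alkyl group would be a modest dipolarophile, and it expected that to hold the reaction back. The forecaster reasoned that the ylide would be reactive and the ring closure strongly exothermic, which should keep the transition state early. It expected both forming bonds to stand well beyond a normal single bond. It expected C9-C7 to be considerably shorter than C5-C1. The forecaster guessed a figure for the barrier and for each of the two distances.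

Now the calculation. The path runs in one stage, and its transition state has a single imaginary frequency of 358i cm-1. Of the stretching of the two forming bonds in the imaginary mode, C5-C1 makes up 30%, and of the stretching of the two forming bonds in the imaginary mode, C9-C7 makes up 70%. This transition state is s-cis: the carbonyl group on C5 has its oxygen on the same side of its bond to C5 as the double bond C5-N3.

Geometry is the first thing to settle. The optimised structure has a C5-C1 distance of 2.50 Å at the transition state. The forecast of 2.45 Å for C5-C1 proved 0.05 Å too short, which counts as a hit. The second forming bond comes out with a C9-C7 distance of 2.28 Å. The forecast of 2.25 Å for C9-C7 proved 0.03 Å too short, which counts as a hit. For scale, the path ends with a C5-C1 distance of 1.51 Å at the product end of the path and a C9-C7 distance of 1.51 Å.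

The electrons are the next matter, and here charges are IAO charges and bond orders are Wiberg bond orders in the IAO basis, at B3LYP-D3(BJ)/def2-SVP. The two forming bonds show a bond order of 0.21 for C5-C1 at the transition state and a bond order of 0.29 for C9-C7. Around them stand a bond order of 2.57 for C1-C7, a bond order of 1.38 for C9-N3 and a bond order of 1.16 for C5-C8. Measured against the whole path, C5-C1 has made 21% of its change in bond order, and C9-C7 has made 28% of its change in bond order. On average the two forming bonds stand at 24% of their change in bond order, with a synchronicity of 0.84 at the transition state. The blind forecast that the transition state would be early holds: this is an early transition state.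

The orbitals of the two molecules come next. The calculation places the HOMO of partner A at -5.2 eV at B3LYP-D3(BJ)/def2-SVP and the LUMO of partner A at -1.3 eV at B3LYP-D3(BJ)/def2-SVP. For the alkyne it gives the HOMO of partner B at -7.3 eV at B3LYP-D3(BJ)/def2-SVP and the LUMO of partner B at 1.0 eV at B3LYP-D3(BJ)/def2-SVP. The two possible pairings are a gap of 6.2 eV from the HOMO of partner A to the LUMO of partner B at B3LYP-D3(BJ)/def2-SVP and a gap of 6.0 eV from the HOMO of partner B to the LUMO of partner A at B3LYP-D3(BJ)/def2-SVP. As for the flow of charge, partner A has given up 0.08 e of charge at the transition state, and partner B has taken up 0.08 e of charge at the transition state.

That leaves the energy, and unless the sentence names something else, read every energy as electronic energy at ωB97M-V/def2-TZVP on geometries from B3LYP-D3(BJ)/def2-SVP in the gas phase and every barrier as measured from the separated molecules. Reaching the saddle point means bending both molecules, and the bent molecules then attract each other. On the bending, the electronic distortion energy of partner A at B3LYP-D3(BJ)/def2-SVP in the gas phase, 9.5 kcal/mol, and that of partner B, 9.5 kcal/mol, are about the same. The 9.5 kcal/mol of electronic energy to distort partner A, the 9.5 kcal/mol of electronic energy to distort partner B and the electronic interaction energy of -14.9 kcal/mol between them add up to the barrier of 4.1 kcal/mol in electronic energy above the separated molecules at B3LYP-D3(BJ)/def2-SVP in the gas phase. For the whole step there is a reaction energy that comes to -70.8 kcal/mol in electronic energy between the separate, relaxed molecules of the two sides at ωB97M-V/def2-TZVP//B3LYP-D3(BJ)/def2-SVP in the gas phase. The height asked for in the question is a barrier of 7.2 kcal/mol in electronic energy above the separated molecules at ωB97M-V/def2-TZVP//B3LYP-D3(BJ)/def2-SVP in the gas phase. The blind forecast of 12.0 kcal/mol for the barrier in electronic energy above the separated molecules at ωB97M-V/def2-TZVP//B3LYP-D3(BJ)/def2-SVP in the gas phase proved 4.8 kcal/mol too high.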